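Question: for the ring closure of `C[C:7](/[CH:2]=[CH:5]\N)=[CH:1]\N` to `CC1=C[C@@H](N)[C@H]1N`, how high is the barrier, and how does that number move when the level of theory is changed?

Answer. One bond has to be made: C1-C5 forms between the two carbon ends that each carry an amino group. Nothing is broken outright. In the labelled reaction `C[C:7](/[CH:2]=[CH:5]\N)=[CH:1]\N>>C[C:7]1=[CH:2][C@@H:5](N)[C@H:1]1N` the chain runs C1, C7, C2, C5, with the methyl group on C7. C7-C1 drops to a single bond, C7-C2 rises to a double bond, and C2-C5 drops to a single bond. The product is a cyclobutene whose double bond lies between C7 and C2, while C1 and C5 have become stereocentres with their amino groups. At the saddle point the reacting atoms form a ring of four atoms.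

The saddle point and the minima on both sides were optimised at B3LYP-D3(BJ)/def2-SVP, and every other level is a single point on those geometries. As for the convention of the energies, barriers are counted from the minimum at the reactant end of the path; unless something else is named they are given in electronic energy, in the gas phase, at B3LYP-D3(BJ)/def2-SVP.

How high is the climb at the geometry's own level, and where does the product lie? The calculation gives a 43.5 kcal/mol barrier in electronic energy above the minimum at the reactant end of the path at B3LYP-D3(BJ)/def2-SVP in the gas phase. For the balance of the step it gives a reaction energy in electronic energy between the minima at the two ends of the path at B3LYP-D3(BJ)/def2-SVP in the gas phase that comes to 16.6 kcal/mol.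

What happens when the dispersion term is left out and the basis set is kept? The calculation gives a 44.3 kcal/mol barrier in electronic energy above the minimum at the reactant end of the path at B3LYP/def2-SVP//B3LYP-D3(BJ)/def2-SVP in the gas phase. Against the geometry's own level, in electronic energy in the gas phase, the change from B3LYP-D3(BJ)/def2-SVP to B3LYP/def2-SVP//B3LYP-D3(BJ)/def2-SVP moves the barrier, counted from the minimum at the reactant end of the path, by 0.8 kcal/mol, which counts as about the same. The step then has a reaction energy in electronic energy between the minima at the two ends of the path at B3LYP/def2-SVP//B3LYP-D3(BJ)/def2-SVP in the gas phase that comes to 16.8 kcal/mol.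

Next come the two levels with the other basis set. The calculation gives a 44.8 kcal/mol barrier in electronic energy above the minimum at the reactant end of the path at M06-2X/def2-TZVP//B3LYP-D3(BJ)/def2-SVP in the gas phase. Set beside the starting value, in electronic energy in the gas phase, the change from B3LYP-D3(BJ)/def2-SVP to M06-2X/def2-TZVP//B3LYP-D3(BJ)/def2-SVP raises the barrier, counted from the minimum at the reactant end of the path, by 1.3 kcal/mol. The same level gives a reaction energy in electronic energy between the minima at the two ends of the path at M06-2X/def2-TZVP//B3LYP-D3(BJ)/def2-SVP in the gas phase that comes to 13.9 kcal/mol.

What does the remaining level give? The calculation gives a 43.8 kcal/mol barrier in electronic energy above the minimum at the reactant end of the path at ωB97M-V/def2-TZVP//B3LYP-D3(BJ)/def2-SVP in the gas phase, and the step has a reaction energy in electronic energy between the minima at the two ends of the path at ωB97M-V/def2-TZVP//B3LYP-D3(BJ)/def2-SVP in the gas phase that comes to 11.6 kcal/mol. As for the shift, in electronic energy in the gas phase, the change from B3LYP-D3(BJ)/def2-SVP to ωB97M-V/def2-TZVP//B3LYP-D3(BJ)/def2-SVP moves the barrier, counted from the minimum at the reactant end of the path, by 0.3 kcal/mol, which counts as about the same.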